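`C[C:4]1=[C:5](C(F)(F)F)[C@H:10]2[O:3][C:11](=O)[C@:9]1(Cl)[CH:7]=[CH:8]2`

Reading the drawing first: the bridgehead C9 carries a chlorine and is tied to the ring carbonyl carbon C11, while the other bridgehead, C10, carries a hydrogen and the ring oxygen O3. Next door, C4 beside C9 has a methyl group, and C5 beside C10 has a trifluoromethyl group. The step as drawn is `C[C:4]1=[C:5](C(F)(F)F)[C@H:10]2[O:3][C:11](=O)[C@:9]1(Cl)[CH:7]=[CH:8]2>>O=[C:11]=[O:3].C[c:4]1[c:9](Cl)[cH:7][cH:8][cH:10][c:5]1C(F)(F)F`. As drawn, from left to right, this step is a retro-Diels-Alder loss of carbon dioxide from the bicyclic adduct of a 2-pyrone and an alkyne.

The two bonds that break are C9-C11 and C10-O3. Carbon C11 leaves with O3 as carbon dioxide, and C4, C5, C10, C8, C7 and C9 remain as a benzene ring with its three substituents.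

The forecaster reasoned that a locked bicyclic frame turns into a benzene ring plus one of the most stable small molecules, and that an extra particle is released. The reaction energy should therefore be strongly negative. Weak bridgehead bonds and a new ring partly developed at the saddle point should keep the barrier moderate. The forecaster judged that the chlorine should weaken C9-C11 somewhat, and that the trifluoromethyl group should slightly offset this. The forecaster concluded that the barrier should lie somewhat below that of the unsubstituted parent.

What follows is electronic energy at ωB97M-V/def2-TZVP on geometries from B3LYP-D3(BJ)/def2-SVP in the gas phase wherever nothing else is named, with each barrier counted from the reactant at its lowest located minimum. For the climb to the saddle point, the calculation gives an 18.4 kcal/mol barrier in electronic energy above the reactant at its lowest located minimum at ωB97M-V/def2-TZVP//B3LYP-D3(BJ)/def2-SVP in the gas phase. The blind forecast of 26.0 kcal/mol for the barrier in electronic energy above the reactant at its lowest located minimum at ωB97M-V/def2-TZVP//B3LYP-D3(BJ)/def2-SVP in the gas phase was 7.6 kcal/mol too high.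

That figure is only the bare electronic one. With zero-point energy included, the same saddle point stands at a 16.6 kcal/mol barrier in electronic energy with zero-point energy above the reactant at its lowest located minimum at ωB97M-V/def2-TZVP//B3LYP-D3(BJ)/def2-SVP in the gas phase. Enthalpy comes as a 16.7 kcal/mol barrier in enthalpy above the reactant at its lowest located minimum at ωB97M-V/def2-TZVP//B3LYP-D3(BJ)/def2-SVP in the gas phase. The harmonic treatment yields a 16.6 kcal/mol barrier in free energy (harmonic, 1 atm) above the reactant at its lowest located minimum at ωB97M-V/def2-TZVP//B3LYP-D3(BJ)/def2-SVP in the gas phase. Handling the low modes after Grimme yields a 16.5 kcal/mol barrier in free energy (low modes after Grimme, 1 atm) above the reactant at its lowest located minimum at ωB97M-V/def2-TZVP//B3LYP-D3(BJ)/def2-SVP in the gas phase. For a dissolved species, the standard state is the reference concentration on the molar scale at which its free energy is quoted, in place of the reference pressure used for a gas. On that footing the Grimme version is a 16.5 kcal/mol barrier in free energy (low modes after Grimme, 1 M) above the reactant at its lowest located minimum at ωB97M-V/def2-TZVP//B3LYP-D3(BJ)/def2-SVP in the gas phase.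

Now keep the structures and change the method. With the saddle point and the minima on both sides kept as optimised at B3LYP-D3(BJ)/def2-SVP, the barrier in electronic energy above the reactant at its lowest located minimum in the gas phase comes to 14.0 kcal/mol at B3LYP-D3(BJ)/def2-SVP, 13.8 kcal/mol at B3LYP/6-31G(d), 17.4 kcal/mol at PBE0-D3(BJ)/def2-SVP, 17.5 kcal/mol at ωB97X-D/def2-TZVP and 18.4 kcal/mol at ωB97M-V/def2-TZVP.

Continuum solvent comes last. Going from the gas phase to the SMD (solvation model based on density) continuum model of acetonitrile at B3LYP-D3(BJ)/def2-SVP, in electronic energy, moves the barrier, counted from the reactant at its lowest located minimum, by 0.2 kcal/mol, which counts as about the same. Going from the gas phase to the SMD (solvation model based on density) continuum model of toluene at B3LYP-D3(BJ)/def2-SVP, in electronic energy, moves the barrier, counted from the reactant at its lowest located minimum, by 0.1 kcal/mol, which counts as about the same.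

The path ends with a -50.2 kcal/mol reaction energy in electronic energy between the minima at the two ends of the path at ωB97M-V/def2-TZVP//B3LYP-D3(BJ)/def2-SVP in the gas phase. The calculation also gives a -46.7 kcal/mol reaction energy in electronic energy between the separate, relaxed molecules of the two sides at ωB97M-V/def2-TZVP//B3LYP-D3(BJ)/def2-SVP in the gas phase. The blind forecast of -65.0 kcal/mol for the reaction energy in electronic energy between the separate, relaxed molecules of the two sides at ωB97M-V/def2-TZVP//B3LYP-D3(BJ)/def2-SVP in the gas phase was 18.3 kcal/mol too low.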